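`C1CC1[C:7]#[N+:3][CH2-:8].Fc1cc(F)cc([C:9]#[N:2])c1`

Two bonds have to be made here, C7-C9 and C8-N2, and you can read both off the reaction as drawn: `C1CC1[C:7]#[N+:3][CH2-:8].Fc1cc(F)cc([C:9]#[N:2])c1>>Fc1cc(F)cc([C:9]2=[N:2][CH2:8][N:3]=[C:7]2C2CC2)c1`. Take the left side atom by atom. In `[CH2-:8][N+:3]#[C:7]C1CC1`, C7 carries a cyclopropyl group and is triply bonded to N3, which bears the formal positive charge. N3 is bonded in turn to C8, a methylene end with the formal negative charge. In `[N:2]#[C:9]c1cc(F)cc(F)c1`, C9 is attached to a phenyl ring with two fluorine atoms and is triply bonded to N2.

Now the right side. C7 is joined to C9 and C8 to N2, so a ring closes through C7, C9, N2, C8 and N3. The product holds a new five-membered ring. Count its atoms for yourself: two come from the cyano group, C9 and N2, and three from the other molecule, C7, N3 and C8. The cyclopropyl group stays on C7 and the fluorinated ring stays on C9. You will find no formal charges left on that side. C9-N2 and C7-N3 are each drawn triple on the left and double on the right, and the drawing shows no bond that breaks.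

What kind of step is this? The step drawn here, read from left to right, is a 1,3-dipolar cycloaddition of a nitrile ylide to a cyano group. Along the path the bonds change in one stage.

You need two conventions before the numbers come. For the energies, unless the sentence names something else, read every energy as electronic energy at B3LYP-D3(BJ)/def2-SVP in the gas phase and every barrier as measured from the complex of the two partners. For the bonds, by bond order is meant the Wiberg bond order in the IAO basis.

Now follow the path from the reactant end. Watch C7-C9 and C8-N2 as you go: the point at 27% of the stretch of the path in which the bonds change has an electronic energy at B3LYP-D3(BJ)/def2-SVP in the gas phase of 10.3 kcal/mol above the complex of the two partners, with 2.39 Å for C7-C9 (bond order 0.16), 2.60 Å for C8-N2 (0.11).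

Where does the transition state lie? 40% of the stretch of the path in which the bonds change lies before the transition state. How high does it stand? The climb comes out as a barrier of 11.4 kcal/mol in electronic energy above the complex of the two partners at B3LYP-D3(BJ)/def2-SVP in the gas phase. Beside it stands a barrier of 11.8 kcal/mol in electronic energy above the complex of the two partners at ωB97M-V/def2-TZVP//B3LYP-D3(BJ)/def2-SVP in the gas phase. And how far have the two forming bonds come at that saddle point? Early or late is judged here by the bond orders: on average the two forming bonds have come 23% of their way at the transition state (early under 40%, late over 60%), which makes it early; the place on the way, in per cent of the stretch, is a second measure.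

Now look at C7-C9 and C8-N2 once more: the point at 51% of the stretch of the path in which the bonds change has an electronic energy at B3LYP-D3(BJ)/def2-SVP in the gas phase of 9.8 kcal/mol above the complex of the two partners, with 2.10 Å for C7-C9 (bond order 0.42), 2.27 Å for C8-N2 (0.35). At 51% of that stretch the path is not yet at its end: the energy there lies 65.2 kcal/mol above the minimum at the product end of the path. The calculation gives a reaction energy that comes to -55.4 kcal/mol in electronic energy between the minima at the two ends of the path at B3LYP-D3(BJ)/def2-SVP in the gas phase.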